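Look first at what sits on the reacting atoms, and you will see that the four cases differ at one carbon alone. Take the methyl member, `C[C:9]([CH:3]=[CH2:1])=[CH2:6].O=C1OCC[C:5]1=[CH2:4]>>C[C:9]1=[CH:3][CH2:1][C@@:5]2(CCOC2=O)[CH2:4][CH2:6]1`. The diene `C[C:9]([CH:3]=[CH2:1])=[CH2:6]` is a chain of four carbons, C1, C3, C9 and C6, with double bonds between C1 and C3 and between C9 and C6 as drawn. C1 and C6 are methylene ends and carry no group. C3 bears one hydrogen. C9 bears the group that varies. The partner is the lactone `O=C1OCC[C:5]1=[CH2:4]`, the same in all four cases. Its C4 is a bare methylene end, joined by a double bond to the ring carbon C5, and C5 is bonded directly to the carbonyl carbon of the ring. So one end of that double bond carries nothing, and the other carries the ring with its ester group.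

Which bonds change? Two bonds form, C1-C5 and C6-C4, and the reacting atoms form a ring of six atoms at the transition state. C3-C9 rises to a double bond, while C1-C3, C9-C6 and C5-C4 each drop to a single bond. In the product `C[C:9]1=[CH:3][CH2:1][C@@:5]2(CCOC2=O)[CH2:4][CH2:6]1`, C9 still bears its group and is doubly bonded to C3, and C5 is the one atom shared by the lactone ring and the new ring.

What differs from member to member? Only the group on C9. Beside the methyl diene stand `[CH2:1]=[CH:3][C:9](=[CH2:6])Br`, `[CH2:1]=[CH:3][C:9](=[CH2:6])Cl` and `[CH2:1]=[CH:3][C:9](=[CH2:6])F`, with bromo, chloro and fluoro at that position. As drawn they fall into two groups: the methyl member has a carbon attached to C9, and the bromo, chloro and fluoro members have a halogen atom attached there. Where does that sit relative to the reacting atoms? C9 takes part in neither forming bond. It is one bond away from C6, which bonds to C4, and two bonds away from C1 by way of C3.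

Before any number, hear how a forecaster reasoned from the structures. The forecaster reasoned that the lactone stays the same, so the group on C9 would set the order of the barriers. A group that pushes electron density into the diene should raise its occupied frontier orbital and should lower the barrier. A group that pulls density out should do the opposite. The forecaster expected the lowest barrier from the methyl group as a mild donor. All three halogens should withdraw density through the bonds and donate weakly through their lone pairs. Fluorine should be the strongest at withdrawing and should give the highest barrier. The forecaster thought that its lone-pair donation would spread poorly over the diene. Chlorine and bromine should withdraw less. The forecaster judged that bromine would leave the diene slightly more nucleophilic than chlorine and would put the bromo member just below the chloro member.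

Now you want energies. What follows is electronic energy at ωB97M-V/def2-TZVP on geometries from B3LYP-D3(BJ)/def2-SVP in the gas phase wherever nothing else is named, with each barrier counted from the separated molecules. The members are compared by their endo transition states, and the exo ones are left out. How high are the four barriers? On their sequence, the blind forecast that the barriers would rise in the order the methyl member, the bromo member, the chloro member and the fluoro member holds as far as the calculation tells them apart: in rising order of the barrier in electronic energy above the separated molecules at ωB97M-V/def2-TZVP//B3LYP-D3(BJ)/def2-SVP in the gas phase: the methyl member, 17.9 kcal/mol, and the bromo member, 18.0 kcal/mol, and the chloro member, 18.1 kcal/mol, about the same; the fluoro member, 19.2 kcal/mol. The series spans a range of 1.3 kcal/mol between the lowest and the highest value of the barrier in electronic energy above the separated molecules at ωB97M-V/def2-TZVP//B3LYP-D3(BJ)/def2-SVP in the gas phase in the series. Beside it stands a range of 1.7 kcal/mol between the lowest and the highest value of the barrier in electronic energy above the separated molecules at B3LYP-D3(BJ)/def2-SVP in the gas phase in the series.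

Which other quantity changes from member to member along with the barrier? Try the reaction energy, the step from the two reactants to the ring. In rising order of the reaction energy in electronic energy between the separate, relaxed molecules of the two sides at ωB97M-V/def2-TZVP//B3LYP-D3(BJ)/def2-SVP in the gas phase: the bromo member, -49.5 kcal/mol, and the chloro member, -49.4 kcal/mol, about the same; the fluoro member, -48.3 kcal/mol, and the methyl member, -48.2 kcal/mol, about the same.

Next go to the transition state and put a ruler on the two forming bonds, C1-C5 and C6-C4. The saddle point shows 2.53 Å for C1-C5 and 2.07 Å for C6-C4 at the transition state of the methyl member. With bromine on C9, C6-C4 at the transition state of the bromo member, 2.08 Å, is shorter than C1-C5, 2.54 Å. Now chlorine: C1-C5 at the transition state of the chloro member, 2.55 Å, is longer than C6-C4, 2.08 Å. Put fluorine on C9, and C1-C5 at the transition state of the fluoro member, 2.53 Å, is longer than C6-C4, 2.08 Å.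

How far have those bonds come at that point? The bond orders are of Wiberg's kind, in the IAO basis, at B3LYP-D3(BJ)/def2-SVP. The two forming bonds have made 35% of their change in bond order on average at the transition state of the methyl member, and the two forming bonds have made 34% of their change in bond order on average at the transition state of the bromo member. For the remaining pair, the two forming bonds have made 34% of their change in bond order on average at the transition state of the chloro member, and the two forming bonds have made 34% of their change in bond order on average at the transition state of the fluoro member.

How evenly do the two bonds change? Two of the values are a synchronicity of 0.68 at the transition state of the methyl member and a synchronicity of 0.68 at the transition state of the chloro member. The other two are a synchronicity of 0.69 at the transition state of the bromo member and a synchronicity of 0.69 at the transition state of the fluoro member.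

Which of the two bonds has moved on? C6-C4 is further along than C1-C5 at the transition state of the methyl member, and C6-C4 is further along than C1-C5 at the transition state of the bromo member. Turn to the other two halogens, and C6-C4 is further along than C1-C5 at the transition state of the chloro member, and C6-C4 is further along than C1-C5 at the transition state of the fluoro member.

And where on the path does the saddle point sit? The transition state is early in all four members.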